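The bromo member: `Br[c:9]1[cH:5][cH:8]o[cH:3]1.C1CC1[CH:1]=[O:6]>>Br[C:9]1=[CH:5][C@H:8]2O[C@@H:3]1[O:6][C@@H:1]2C1CC1`

The methoxy member: `CO[c:9]1[cH:5][cH:8]o[cH:3]1.C1CC1[CH:1]=[O:6]>>CO[C:9]1=[CH:5][C@H:8]2O[C@@H:3]1[O:6][C@@H:1]2C1CC1`

One class holds both reactions shown: taken from left to right as drawn, either one is a hetero-Diels-Alder reaction of a diene with a heterodienophile.

One group is swapped: bromine on C9 in the bromo member, a methoxy group on C9 in the methoxy member. On the left-hand side of each stand two separate molecules: a furan carrying that group on C9, its five-membered ring made up of C3, C9, C5, C8 and the ring oxygen, and cyclopropanecarbaldehyde, with the cyclopropyl ring on C1 and a double bond C1-O6. On the right-hand side of each stands one bicyclic molecule. Two bonds form, C8-C1 and C3-O6, and they close a six-membered ring of C8, C1, O6, C3, C9 and C5, with the furan oxygen bridging C3 and C8. No bond breaks outright. C1-O6 drops to a single bond, and so do C9-C3 and C8-C5, while C5-C9 rises to a double bond. The changed group is on C9 on both sides, so it sits on an atom whose bonds change: C9-C3 and C5-C9 are its ring bonds. C9 is also next to C3, one end of the new C3-O6 bond, and C5 stands between C9 and C8, which puts the new C8-C1 bond further off.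

The reaction energies compared are electronic ones, for the gas phase; a difference of 1.0 kcal/mol or less is too close to call; above that, the lower reaction energy is the more negative or less positive one; either member's reaction energy is a difference between the separate, relaxed molecules of the two sides: right-hand side less left-hand side; the structures of reactants and products were optimised once, at B3LYP-D3(BJ)/def2-SVP, and both levels use them. For the reaction energy at M06-2X/def2-TZVP the calculation returns 4.3 kcal/mol for the bromo member and 1.0 kcal/mol for the methoxy member; the two differ by 3.3 kcal/mol, with the methoxy member the lower. The bromo member has a reaction energy of 2.7 kcal/mol at ωB97M-V/def2-TZVP, the methoxy member one of -0.8 kcal/mol, so that the methoxy member lies 3.5 kcal/mol lower. The difference, the methoxy member's reaction energy less the bromo member's, is what a formal exchange would cost or give: the methoxy member's reaction forwards together with the bromo member's backwards. The step from M06-2X/def2-TZVP to ωB97M-V/def2-TZVP changes the reaction energy of the bromo member by -1.6 kcal/mol and that of the methoxy member by -1.8 kcal/mol; the difference between the two changes by 0.2 kcal/mol, from -3.3 kcal/mol to -3.5 kcal/mol. Within the class (527 counted pairs from 530 reactions), one reaction energy shifts by 0.7 kcal/mol and a pair's difference by 0.2 kcal/mol (median sizes); in eight pairs out of ten the difference changes by 0.5 kcal/mol at most; a lower member is named at M06-2X/def2-TZVP in 373 pairs; at ωB97M-V/def2-TZVP that member stays lower in 354, gives way in none, and the call is too close in 19; that count includes this pair. Looking ahead to the next pair of this class, take the difference at ωB97M-V/def2-TZVP to be its value at M06-2X/def2-TZVP: within 0.5 kcal/mol of that value eight times out of ten; in 354 of the 373 ranked pairs the lower member stays the same; the 0.2 kcal/mol of a difference compares with 0.7 kcal/mol for a reaction energy on its own: at least double; the counts compare one setting with the other and give no verdict on either level. This pair's own difference changes by 0.2 kcal/mol between the two settings, within the rule's 0.5 kcal/mol; the ranking is the same both times: the methoxy member lies lower at M06-2X/def2-TZVP and at ωB97M-V/def2-TZVP.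

How often such an estimate holds was counted on some computed cases of the class; for further cases it may hold less often.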